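Notes to self on one pair, one change. Two molecules, `CC[C@@:3]1(c2ccccc2Cl)[CH2:8][C:1](=O)[O:9]1` and `CC[C@@:3]1(c2cc(F)cc(F)c2)[CH2:8][C:1](=O)[O:9]1`, each with a four-membered ring holding one oxygen. Going round the ring: C3 carries an ethyl group and an aryl group, C8 is the methylene next to it, C1 carries the carbonyl oxygen, and O9 closes the ring back to C3. The only thing that varies is the aryl group: 2-chlorophenyl in one member, 3,5-difluorophenyl in the other. It sits directly on C3, an atom that loses a bond.

Written out for the 2-chlorophenyl member, the step is `CC[C@@:3]1(c2ccccc2Cl)[CH2:8][C:1](=O)[O:9]1>>CC[C:3](c1ccccc1Cl)=[O:9].O=[C:1]=[CH2:8]`. C8-C3 and O9-C1 break, C3-O9 rises to a double bond, and C8-C1 rises to a double bond. The products are an aryl ethyl ketone and ketene.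

From the structures alone, the forecaster reasoned that C3 would turn partly positive as C8-C3 loosened. It expected any group pushing electron density toward C3 to lower the barrier. It reasoned that the two fluorines would only pull density away by induction. It expected the single chlorine to withdraw as well but to give some lone-pair density back to the ring. The forecaster judged the difluoro ring to be the poorer donor. The forecaster concluded that the 2-chlorophenyl member would have the lower barrier and put a figure on the gap.

Barriers are counted from the reactant at its lowest located minimum; unless something else is named they are given in electronic energy, in the gas phase, at ωB97M-V/def2-TZVP//B3LYP-D3(BJ)/def2-SVP. On the direction, the blind forecast that the 2-chlorophenyl member would have the lower barrier does not hold: the barrier in electronic energy above the reactant at its lowest located minimum at ωB97M-V/def2-TZVP//B3LYP-D3(BJ)/def2-SVP in the gas phase for the 3,5-difluorophenyl member, 55.7 kcal/mol, is lower than that for the 2-chlorophenyl member, 57.3 kcal/mol. The blind forecast of 1.5 kcal/mol for the gap by which the 2-chlorophenyl member would lie below the other, both barriers taken in electronic energy above the reactant at its lowest located minimum at ωB97M-V/def2-TZVP//B3LYP-D3(BJ)/def2-SVP in the gas phase, came out 3.1 kcal/mol too large. Going from one member to the other, the barrier in electronic energy above the reactant at its lowest located minimum at ωB97M-V/def2-TZVP//B3LYP-D3(BJ)/def2-SVP in the gas phase of the 2-chlorophenyl member lies 1.6 kcal/mol above that of the 3,5-difluorophenyl member.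

Now the two transition states. Bond orders are Wiberg bond orders in the IAO basis, at B3LYP-D3(BJ)/def2-SVP. The group stands on C3. The bonds to ask about are C8-C3, then O9-C1. The two members are about the same in the C8-C3 distance, the O9-C1 distance, the share of its change in bond order that C8-C3 has made and the share of its change in bond order that O9-C1 has made, all at the transition state. Next, the place of the saddle point on the path: the transition state is central in both members. Within each member, the two breaking bonds can be set against each other. At the transition state of the 2-chlorophenyl member, O9-C1 is less advanced than C8-C3, and C8-C3 is further along than O9-C1 at the transition state of the 3,5-difluorophenyl member.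

Then the end of the step, ketone plus ketene as separate molecules: the reaction energy in electronic energy between the separate, relaxed molecules of the two sides at ωB97M-V/def2-TZVP//B3LYP-D3(BJ)/def2-SVP in the gas phase for the 3,5-difluorophenyl member, 27.8 kcal/mol, is lower than that for the 2-chlorophenyl member, 32.6 kcal/mol. For a second look at the two barriers, the barrier in electronic energy above the reactant at its lowest located minimum at B3LYP-D3(BJ)/def2-SVP in the gas phase for the 2-chlorophenyl member, 51.0 kcal/mol, is higher than that for the 3,5-difluorophenyl member, 49.1 kcal/mol.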